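`N#Cc1ccc([C:6]2=[C:3](C(F)(F)F)[CH2:1][S:9](=O)(=O)[CH2:5]2)cc1`

A: The bonds to settle are C1-S9, C5-S9, C1-C3, C6-C5 and C3-C6, all in this reaction: `N#Cc1ccc([C:6]2=[C:3](C(F)(F)F)[CH2:1][S:9](=O)(=O)[CH2:5]2)cc1>>N#Cc1ccc([C:6]([C:3](C(F)(F)F)=[CH2:1])=[CH2:5])cc1.O=[S:9]=O`.

B: Read me the left side. What ring is that?

A: A five-membered ring of C6, C3, C1, S9 and C5. S9 carries two oxygens, so this is a cyclic sulfone. The ring double bond joins C3 and C6.

B: And the groups on the ring?

A: C3 bears the trifluoromethyl group and C6 bears a para-cyanophenyl ring. C1 and C5 are methylene carbons, each with two hydrogens. C1 stands between S9 and C3, and C5 stands between S9 and C6.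

B: Which bonds have to go?

A: C1-S9 breaks and C5-S9 breaks. S9 leaves with both its oxygens as sulfur dioxide, `O=S=O`. It is bonded to four atoms in the sulfone and to two in sulfur dioxide.

B: Does any new bond form between two atoms?

A: No. The four carbons stay linked as a chain in the order C1, C3, C6, C5.

B: Then what happens along that chain?

A: C1-C3 rises to a double bond. C6-C5 rises to a double bond. C3-C6 drops to a single bond.

B: So the chain ends up as a diene?

A: Yes, the diene `[CH2:5]=[C:6]([C:3](=[CH2:1])C(F)(F)F)c1ccc(C#N)cc1`, with methylene ends at C1 and C5 and its two groups on the internal carbons C3 and C6.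

B: Do those groups take part in the bond changes?

A: No bond of theirs changes. The cyano group, the aryl ring and the trifluoromethyl group stand unchanged on both sides as drawn.

B: And how many steps are drawn here?

A: One step: a single saddle point joins the sulfone to the diene and sulfur dioxide.

B: How high is the barrier to that step?

A: Energies are electronic, at B3LYP-D3(BJ)/def2-SVP; the barrier is counted from the minimum at the reactant end of the path; each number in a solvent rests on single points at the gas-phase geometries and is set against the gas phase; 0.5 kcal/mol or less counts as about the same. The calculation gives the step a barrier of 19.5 kcal/mol in the gas phase.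

B: For acetonitrile, the conductor-like model raises the barrier by 1.9 kcal/mol; SMD raises it by 2.4 kcal/mol.

A: For toluene, the conductor-like model raises the barrier by 1.1 kcal/mol; SMD raises it by 1.4 kcal/mol.

B: In the conductor-like model the barrier comes out 0.8 kcal/mol higher in acetonitrile than in toluene.

A: By charge is meant the IAO charge.

B: The labelled atoms are C1, C3, C5, C6 and S9, the five atoms of the ring as drawn, and the bonds changing at them are C1-S9, C5-S9, C1-C3, C6-C5 and C3-C6.

A: Signs aside, the labelled atoms bear 0.65 e less charge at the transition state than at the reactant end of the path. In every 100 steps computed alike whose labelled atoms bear over 0.10 e less charge, signs aside, at the transition state, acetonitrile in the conductor-like model lowers the barrier in 31, raises it in 33 and leaves it about the same in 36: this step belongs to the 33 with the higher barrier; in SMD acetonitrile raises this step's barrier. On the same geometries the more reliable ωB97M-V/def2-TZVP gives this step a gas-phase barrier of 33.5 kcal/mol.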